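`c1ccc([C:6]#[N+:1][CH2-:5])cc1.COC(=O)C[C:8]#[CH:7]>>COC(=O)C[C:8]1=[CH:7][C:6](c2ccccc2)=[N:1][CH2:5]1`

`[CH:6]#[N+:1][CH2-:5].COC(=O)C[C:8]#[CH:7]>>COC(=O)C[C:8]1=[CH:7][CH:6]=[N:1][CH2:5]1`

The pair shown is made of two reactions of a single class: each time, from left to right as drawn, a 1,3-dipolar cycloaddition of a nitrile ylide to an alkyne.

Both the phenyl member and the hydrogen member start from the same alkyne on the left-hand side: C7 is its terminal carbon, with one hydrogen, and C8 carries a methylene that leads to the methyl ester. Beside it on the left stands the nitrile ylide, a chain C6, N1, C5 with N1 in the middle, drawn with a positive charge on N1 and a negative charge on the methylene carbon C5.

The right-hand side of each member is one neutral molecule built on a five-membered ring with one nitrogen. Its ring atoms in order are C5, N1, C6, C7, C8.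

Two bonds are new on the right: C6-C7 forms, and C5-C8 forms and closes the ring. As drawn, no bond breaks. C7-C8 is triple on the left and double on the right. The carbon-nitrogen triple bond of the ylide is a double bond on the right, and the two formal charges are gone.

Keep this straight: the one group that changes sits on C6. In the phenyl member C6 carries a phenyl ring; in the hydrogen member it carries a hydrogen. On the left that group is bonded to the end carbon of the ylide, and on the right to the ring carbon between N1 and C7. On both sides it sits on an atom whose bonds change: C6 is one end of the new C6-C7 bond.

Lower means further towards the negative; at 1.0 kcal/mol or less apart, two reaction energies are too close to call; what is compared throughout is the electronic reaction energy at B3LYP-D3(BJ)/def2-SVP; in the solvent model no structure is relaxed again: reactants and products stand as optimised in the gas phase; for both members the reaction energy is taken between the separate, relaxed molecules of the two sides, right-hand side less left-hand side.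

The phenyl member's reaction energy in the gas phase amounts to -96.0 kcal/mol, the hydrogen member's to -95.0 kcal/mol; the two differ by 1.0 kcal/mol: too close to call.

In a conductor-like polarizable continuum model of acetonitrile the reaction energy of the phenyl member is -94.1 kcal/mol and that of the hydrogen member -92.8 kcal/mol: a difference of 1.3 kcal/mol, and the phenyl member lies lower.

Run the hydrogen member's reaction forwards and the phenyl member's backwards, on paper: the energy of that exchange is the hydrogen member's reaction energy less the phenyl member's.

On going from the gas phase to the conductor-like model of acetonitrile the reaction energy of the phenyl member shifts by +1.9 kcal/mol, the one of the hydrogen member by +2.2 kcal/mol; the difference reads +1.0 kcal/mol in the gas phase and +1.3 kcal/mol in the conductor-like model of acetonitrile and so changes by 0.3 kcal/mol.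

From 305 reactions of this class 330 pairs were formed and counted: 0.3 kcal/mol is the median size of a difference's change, 1.0 kcal/mol that of a reaction energy's shift; in eight pairs out of ten the change is 0.6 kcal/mol or less; ranking is possible in the gas phase for 193 pairs: in the conductor-like model of acetonitrile the ranking comes out the same in 177, opposite in none, too close to call in 16; this pair was itself counted for the class.

Given a further pair from this class, estimate the difference in the conductor-like model of acetonitrile by the one in the gas phase; eight times out of ten the two lie within 0.6 kcal/mol; the ranking is kept in 177 of 193 ranked pairs; single reaction energies are shifted at least twice as much, 1.0 kcal/mol against 0.3 kcal/mol in the median; the counts compare one setting with the other and give no verdict on the continuum model.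

For this pair the rule is off by 0.3 kcal/mol, a miss within the 0.6 kcal/mol that covers eight pairs in ten; in the gas phase no lower member can be named, while in the conductor-like model of acetonitrile the phenyl member lies lower.

How often such an estimate holds was counted on some computed cases of the class; for further cases it may hold less often.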